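What should I make of the barrier quoted for this step, `C[CH:5]=[O:6].C=[N:7][CH:1](C)C>>C=[N:7][CH:5](C)[O:6][CH:1](C)C`?

Begin with the ring of four atoms at the saddle point, C5, O6, C1 and N7: the four bonds that change join these atoms in turn. A carbon-nitrogen bond forms, a carbon-oxygen bond forms, a carbon-nitrogen bond breaks and a carbon-oxygen double bond becomes a single bond: this pattern the step shares with the other members of its class, steps that start from two molecules, all from a public data set, all recomputed at one level. Membership goes by the changing bonds and by which of them share an atom, not by what else the molecules bear; the largest member has 10 non-hydrogen atoms.

Now take the two molecules. One is acetaldehyde, `C[CH:5]=[O:6]`: C5 carries a methyl group and a hydrogen and is double-bonded to O6, which bears nothing else. The other is an imine, `C=[N:7][CH:1](C)C`: N7 is double-bonded to a methylene carbon and single-bonded to C1. C1 is the central carbon of an isopropyl group, with two methyl groups and a hydrogen of its own. Both molecules are neutral.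

Each atom of the carbonyl group takes a new partner from the imine. N7-C5 forms between the imine nitrogen and the carbonyl carbon, and C1-O6 forms between the isopropyl carbon and the carbonyl oxygen. C1-N7 breaks, and C5-O6 drops to a single bond. The product, `C=[N:7][CH:5](C)[O:6][CH:1](C)C`, is one open chain: C5 now bears N7, O6, a methyl group and a hydrogen; O6 links C5 to C1; N7 bears C5 in place of C1.

The two barriers told here count from the separated molecules; in this class two molecules meet at the saddle point; all at B3LYP-D3(BJ)/def2-SVP, geometries and harmonic frequencies too, as ideal gases at 298.15 K and 1 atm each. From electronic to Gibbs free energy a barrier adds three changes: zero-point energy, thermal enthalpy, and entropy times minus the temperature. This step's barrier goes from 57.4 kcal/mol in electronic energy to 71.2 kcal/mol in free energy: by +13.8 kcal/mol. By itself the entropy term is +13.5 kcal/mol: two molecules that moved freely are one unit at the saddle point, and that motion is now vibration. Among 120 steps of this class the correction runs from +11.8 kcal/mol to +15.4 kcal/mol in four cases of five, with +14.0 kcal/mol as its median; the step told here lies inside that range. Adding 14.0 kcal/mol to the electronic barrier of each of these steps gave the one in free energy to within 2.2 kcal/mol in at least four cases in five: the margin to keep. The rule's answer for this step is 71.4 kcal/mol, the calculated barrier 71.2 kcal/mol; they part by 0.2 kcal/mol: inside the margin.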